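`[C:7]([c:2]1nc(-c2ccccc2)n(n1)-c1ccc(S(N)(=O)=O)cc1)([NH:5][c:4]1sc2c([n:3]1)cccc2)=[O:1]`

The part that moves is the bond C7-N5, which joins the carbonyl carbon to the amide nitrogen in this molecule: `[C:7]([c:2]1nc(-c2ccccc2)n(n1)-c1ccc(S(N)(=O)=O)cc1)([NH:5][c:4]1sc2c([n:3]1)cccc2)=[O:1]`. No bond forms or breaks: this is a rotation around the carbon-nitrogen bond in an N-aryl amide. C7 carries O1 and is bonded to C2 of the triazole ring, while N5 carries H5 and C4 of the benzothiazole. The triazole also bears a phenyl ring and, through a ring nitrogen, a benzene ring with a sulfonamide group. The neural network potential OrbMol v2 produced both geometries and energies.

The forecaster began with the first minimum, where C4 sat on the side of O1 and H5 pointed toward the triazole, and judged this arrangement well stabilised: H5 could reach a triazole nitrogen, the ring sulfur beside C4 could lie against O1, and the whole unit could stay flat and conjugated. In the second minimum the forecaster saw the benzothiazole pushed toward the triazole, both contacts lost, and nitrogen lone pairs on the two rings crowding each other, with one ring probably twisting a little. H5 beside O1 gained nothing and a sulfur contact with a triazole nitrogen returned only in part, so the second minimum was placed further above the first than in a simple anilide. For the barrier, the forecaster reasoned that the electron-poor benzothiazole competed for the lone pair on N5 and weakened the partial double bond, which put the barrier beneath that of a plain secondary amide. The electron-withdrawing triazole on C7 pushed a little the other way, and the extra stabilisation of the first minimum was lost on twisting. At the transition state, with conjugation broken and N5 turning pyramidal, the forecaster had C7-N5 stretching clearly from its starting length.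

The potential imitates ωB97M-V/def2-TZVPD. The calculation follows the turn from the first minimum across the transition state to the second minimum. Counting starts at the starting minimum, with gas-phase electronic energy. The turn crosses a barrier of 19.0 kcal/mol. The path was traced from one starting conformer. The guess for the barrier, 16.0 kcal/mol, was 3.0 kcal/mol too low. The step ends 7.7 kcal/mol above its start, with a barrier of 11.3 kcal/mol for the way back. The forecast of 7.0 kcal/mol for the end minus the start lay 0.7 kcal/mol too low.

C7-N5 passes from 1.37 Å in the first minimum to 1.44 Å at the saddle and to 1.38 Å in the second minimum. On the axis at the saddle point the forecaster named 1.43 Å, which is 0.01 Å too short. C7-O1 measures 1.20 Å at the saddle point, against 1.21 Å in the first minimum and 1.21 Å in the second minimum. The sum of the three bond angles at N5 moves from 360° through about 345° in the transition structure to 360°. The remaining coordinates give the course of the turn. The torsion O1-C7-N5-H5 passes from about 180° through 72° in the transition structure to about 5°. At the transition state the dihedral angle O1-C7-N5-C4 comes to -66°; it is about 0° in the first minimum and about -170° in the second minimum. The side of O1 is held by C4 in the first minimum and by H5 in the second minimum. At the saddle point both groups on N5 lean toward O1, one on each face of the carbonyl plane. The tilt about N5-C4, counted from flat, moves from about 0° through about 25° at the saddle point to about 10°. C2-C7 turns as well on the way. Only one of the two ways over the top was followed.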